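Which bonds does this step make and change, and how does the step stand within its class?

In `C[C:7]#[N+:6][CH-:2]/[C:4](C(F)(F)F)=[N:3]/C>>C[c:7]1[n:6][cH:2][c:4](C(F)(F)F)[n:3]1C`, one methyl group sits on C7 and another on N3, the trifluoromethyl group sits on C4, and C2 carries a single hydrogen. The step drawn here, read from left to right, is a ring closure of a C-imidoyl nitrile ylide to an imidazole.

The reactant `C[C:7]#[N+:6][CH-:2]/[C:4](=[N:3]/C)C(F)(F)F` is an open chain with C7 and N3 as its two ends: C7 is triple-bonded to N6, N6 is joined to C2, C2 is joined to C4, and C4 is double-bonded to N3. Its formal charges are plus on N6 and minus on C2. The product `C[c:7]1[n:6][cH:2][c:4](C(F)(F)F)[n:3]1C` is an uncharged five-membered ring of three carbons and two nitrogens. No bond breaks in this step. C7-N3 forms, and it is the one new bond between the two chain ends. Written with localised bonds, the product has a double bond at C7-N6 in place of the triple bond. In the same drawing, C2-C4 rises to a double bond and C4-N3 drops to a single bond. N3 ends up bonded to C4, C7 and its methyl group, and C7 to N6, N3 and its methyl group.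

One set of geometries, optimised at B3LYP-D3(BJ)/def2-SVP, serves both levels; electronic energies in the gas phase are used throughout; a reaction energy is the difference between the reactant and the product, each at its lowest located minimum. The reaction energy of this step is -64.2 kcal/mol at B3LYP-D3(BJ)/def2-SVP, -61.6 kcal/mol at B3LYP-D3(BJ)/def2-TZVP: a shift of +2.6 kcal/mol. Over 43 counted steps of this class, the median shift is +3.0 kcal/mol, with eight of ten between +2.6 kcal/mol and +3.6 kcal/mol; this step is among those counted and lies at the lower end of that span. As to a further step of the class, its reaction energy at B3LYP-D3(BJ)/def2-SVP plus 3.0 kcal/mol stands for the one at B3LYP-D3(BJ)/def2-TZVP, allowing 0.6 kcal/mol, as far as that span reaches from the median; that margin is on the change of level alone. For this step the rule yields -64.2 kcal/mol plus 3.0 kcal/mol, that is -61.2 kcal/mol; the calculation at B3LYP-D3(BJ)/def2-TZVP has -61.6 kcal/mol, a gap of 0.4 kcal/mol, inside the margin. For steps of this kind the more reliable ωB97M-V/def2-TZVP puts the reaction energy about 10 kcal/mol lower than B3LYP-D3(BJ)/def2-TZVP does, which would make it about -72 kcal/mol for this step.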